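`C[C@@H:5](C1OCCO1)[C:7](=O)[CH:1]=[N+:2]=[N-:4]>>C[C@@H:5](C1OCCO1)[CH:1]=[C:7]=O.[N:2]#[N:4]`

`CC[C@@H:5](C)[C:7](=O)[CH:1]=[N+:2]=[N-:4]>>CC[C@@H:5](C)[CH:1]=[C:7]=O.[N:2]#[N:4]`

The two reactions shown share their class: either one, taken from left to right as drawn, is a Wolff rearrangement.

The two reactants differ at a single place: C5 bears a 1,3-dioxolan-2-yl group in the 1,3-dioxolan-2-yl member and an ethyl group in the ethyl member. The 1,3-dioxolan-2-yl group is a five-membered ring with two oxygen atoms, joined to C5 through the ring carbon between them; the ethyl group is an open two-carbon chain. On the left-hand side of each reaction stands one molecule, a diazo ketone: C5 is bonded to the carbonyl carbon C7, and C7 to C1, which carries the diazo unit of N2 and N4. On the right-hand side stand two molecules, a ketene and dinitrogen. In both members, C5-C1 is a new bond. C5-C7 is lost, and C1-N2 breaks, leaving N2 and N4 as a separate molecule. C7-C1 rises to a double bond. N2-N4, drawn double on the left-hand side, is triple on the right-hand side. The changed group sits directly on C5, an atom whose bonds change, on both sides of each reaction: its neighbour C5 is bonded to C7 on the left-hand side and to C1 on the right-hand side.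

Right-hand side less left-hand side, taken between the separate, relaxed molecules of the two sides: that is either member's reaction energy; lower means further towards the negative; at 1.0 kcal/mol or less apart, two reaction energies are too close to call; the level B3LYP-D3(BJ)/def2-SVP and electronic energy are common to the four reaction energies; structures are not part of the comparison: reactants and products are the gas-phase ones in both media.

The reaction energies in the gas phase are -23.1 kcal/mol (the 1,3-dioxolan-2-yl member) and -21.6 kcal/mol (the ethyl member); the 1,3-dioxolan-2-yl member's reaction energy is the lower of the two, by 1.5 kcal/mol.

In a conductor-like polarizable continuum model of acetonitrile the 1,3-dioxolan-2-yl member shows a reaction energy of -20.6 kcal/mol, the ethyl member one of -18.7 kcal/mol: a difference of 1.9 kcal/mol, and the 1,3-dioxolan-2-yl member lies lower.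

On paper, the ethyl member's reaction forwards and the 1,3-dioxolan-2-yl member's backwards add up to an exchange, whose energy is the ethyl member's reaction energy less the 1,3-dioxolan-2-yl member's.

Putting the conductor-like model of acetonitrile in place of the gas phase shifts the 1,3-dioxolan-2-yl member's reaction energy by +2.5 kcal/mol and the ethyl member's by +2.9 kcal/mol; the difference reads +1.5 kcal/mol in the gas phase and +1.9 kcal/mol in the conductor-like model of acetonitrile and so changes by 0.4 kcal/mol.

The count for this class covers 135 pairs built from 108 reactions: a pair's difference changes by a median of 0.6 kcal/mol, against 2.5 kcal/mol for a reaction energy alone, both as sizes; in eight pairs out of ten the change is 1.0 kcal/mol or less; 63 pairs can be ranked in the gas phase, and in the conductor-like model of acetonitrile the ranking is unchanged in 50, reversed in none and lost, as too close, in 13; the pairs counted for the class include this pair.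

Looking ahead to the next pair of this class, carry the difference in the gas phase over unchanged; eight times out of ten the difference in the conductor-like model of acetonitrile lies within 1.0 kcal/mol of that; the ranking is kept in 50 of 63 ranked pairs; a difference changes by 0.6 kcal/mol in the median, a reaction energy on its own shifts by 2.5 kcal/mol: at least twice as much; agreement between the two settings is counted; the accuracy of the continuum model is a separate matter.

Carried over unchanged, this pair's difference would be off by 0.4 kcal/mol, within the 1.0 kcal/mol allowed; the ranking is the same both times: the 1,3-dioxolan-2-yl member lies lower in the gas phase and in the conductor-like model of acetonitrile.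

How often such an estimate holds was counted on some computed cases of the class; for further cases it may hold less often.

On the same geometries the more reliable ωB97M-V/def2-TZVP gives gas-phase reaction energies of -35.0 kcal/mol for the 1,3-dioxolan-2-yl member and -32.5 kcal/mol for the ethyl member.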